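The structures as drawn are `c1(C(=O)N)c2nc([nH]c2ccc1)[C@@H]1[N:8](CCCC1)CCC.[Br:4][CH2:2]C=C>>C=C[CH2:2][N@@+:8]1(CCC)CCCC[C@@H]1c1nc2c(C(N)=O)cccc2[nH]1.[Br-:4]`. N8 bears a propyl group, a ring methylene and a ring carbon, and that ring carbon carries a benzimidazole unit with a carboxamide group on its benzene ring. The saturated ring of the substrate has six members. In the allyl bromide, C2 is a methylene carbon bearing Br4 and a vinyl group. In the product N8 bears four carbon substituents and a formal positive charge, and Br4 stands apart as bromide. As drawn, the step is a displacement of halide from an alkyl halide by a tertiary amine. N8-C2 forms and C2-Br4 breaks.

For what comes next, bond orders (Wiberg) and charges are from GFN2-xTB. How far apart do N8 and C2 stand at the saddle point, and how long is C2-Br4 there compared with the reactant? How far has each bond changed, judged by bond order? Which partner gives up charge?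

For the bond that breaks, the calculation finds C2-Br4 at 1.96 Å at the start of the path. The reacting atoms are arranged with 1.94 Å for N8-C2 and 2.64 Å for C2-Br4 at the saddle and an angle N8-C2-Br4 of 160° in the transition state. Those two distances go with N8-C2 with a bond order of 0.40 in the transition structure and C2-Br4 with a bond order of 0.39. For the new bond, the computed structure shows N8-C2 measuring 1.53 Å at the product end. As for the charge, the substrate has given up charge at the transition state, and the allyl bromide has taken up charge at the transition state.

How high is the step? Geometries and energies were taken from a neural network potential, OrbMol v2. For the energies, the zero is the separate molecules, with gas-phase electronic energy, where nothing else is named. The calculation places the step at a barrier of 27.3 kcal/mol. The path was followed from a single initial conformer. The potential aims to copy ωB97M-V with def2-TZVPD.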